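Let us put the step on the board: `n1cn([C@H]2C(=O)c3[c:9](OC2)[cH:3][c:4]([O:5][CH2:2][CH:7]=[CH2:10])c(c3)C(C)(C)C)cc1>>C1(C(C)(C)C)[C:4]([C@@H:3]([CH2:10][CH:7]=[CH2:2])[C:9]2=C(C=1)C([C@H](n1ccnc1)CO2)=O)=[O:5]`.

On seeing these structures the forecaster thought that the ring should become a nonaromatic cyclohexadienone with a new carbonyl at C4-O5.

As drawn, the step is the Claisen rearrangement of an allyl aryl ether.

Let us read the labels before we go on. In the reactant O5 is bonded to the ring carbon C4 and carries the allyl chain, with C2 on the oxygen, then C7, then the terminal C10. C3 is a ring carbon bonded to C4, it bears a hydrogen, and its other ring neighbour C9 bears the ring oxygen. In the product C10 is bonded to C3, C3 has four single bonds, and O5 is a carbonyl oxygen on C4. So C10-C3 forms and C2-O5 breaks. O5-C4 rises to a double bond, C7-C2 becomes double, and C10-C7 turns into a single bond. In the ring, C4-C3 and C3-C9 each drop to a single bond.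

What of the barrier? The forecaster reasoned that losing the aromatic ring should give a barrier near that of the parent allyl aryl ether. The forecaster judged that the substituents should shift it only modestly. The oxygen on C9 should make C3 more electron-rich and should help the bond to C10 form. The ketone para to O5 should withdraw electron density from the ether oxygen and should loosen C2-O5 a little. The forecaster expected the remote imidazolyl group to have little effect. At the saddle point the forecaster expected bond breaking to be ahead of bond making, with C2-O5 clearly stretched. The forecaster reasoned that C10-C3 should be long there because the aromatic carbon should be reluctant to pyramidalise.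

Now we turn to the calculation. The origin of both geometries and energies is OrbMol v2 (a neural network potential). Numbers mean gas-phase electronic energy, measured from the minimum at the start of the path. Beside the two sides of the step we write a 2.8 kcal/mol reaction energy between the minima at either end. For the climb itself the computation yields a barrier of 35.1 kcal/mol. The blind forecast of 35.0 kcal/mol for the barrier lay 0.1 kcal/mol too low. The path started from a single initial conformer.

Next we look at the bonds. The Wiberg bond orders were taken from GFN2-xTB. The saddle point has a C10-C3 bond order of 0.32 in the transition state and a C2-O5 bond order of 0.36. In the ring we note a C4-C3 bond order of 1.21, a C3-C9 bond order of 1.24 and an O5-C4 bond order of 1.42. The allyl chain shows a C7-C2 bond order of 1.44 and a C10-C7 bond order of 1.49.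

Distances come next. In the reactant the optimised structure has C2-O5 measuring 1.43 Å at the start of the path. At the transition state we read a C2-O5 distance of 2.03 Å in the transition state. The forecast of 2.15 Å for C2-O5 was 0.12 Å too long.

One distance remains on the board. The product has C10-C3 measuring 1.56 Å at the product end. The saddle point has C10-C3 measuring 2.19 Å at the saddle point. The forecast of 2.35 Å for C10-C3 turned out 0.16 Å too long. The potential was built to copy ωB97M-V with def2-TZVPD. To agree with DFT on steps of this kind, the energy of the saddle point was lowered by three tenths of a kcal/mol.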